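`Br[c:9]1[cH:8][cH:6]o[cH:5]1.CO/[CH:4]=[CH:3]/C#N>>CO[C@H:4]1[C@@H:5]2O[C@@H:6]([CH:8]=[C:9]2Br)[C@@H:3]1C#N`

`N#C[c:9]1[cH:8][cH:6]o[cH:5]1.CO/[CH:4]=[CH:3]/C#N>>CO[C@H:4]1[C@@H:5]2O[C@@H:6]([CH:8]=[C:9]2C#N)[C@@H:3]1C#N`

The pair shown is made of two reactions of a single class: from left to right as drawn, a Diels-Alder reaction each time.

Only the group on C9 differs between the two structures: a bromine atom in the bromo member, a cyano group in the cyano member. The left-hand side of each reaction holds two molecules. One is a furan ring, in which the ring oxygen joins C5 and C6, and the chain C5, C9, C8, C6 makes up the four ring carbons. The other, the same in both members, is an alkene with C3 and C4 as its doubly bonded carbons, a methoxy group on C4 and a cyano group on C3. The right-hand side of each reaction holds one bicyclic molecule: a ring of six carbons, C3, C4, C5, C9, C8 and C6, with the oxygen bridging C5 and C6. Two bonds form, C6-C3 and C5-C4, and no bond breaks. C3-C4, C9-C5 and C6-C8 each drop to a single bond, and C8-C9 rises to a double bond. The changed group stands on C9 on both sides. C9 gains no new bond and lies next to C5, where C5-C4 forms; on the right-hand side it is one of the two carbons of the double bond C8-C9.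

Either member's reaction energy is a difference between the separate, relaxed molecules of the two sides: right-hand side less left-hand side; which member has the lower, that is the more negative, reaction energy is said only for differences above 1.0 kcal/mol; the four reaction energies are electronic energies, computed for the gas phase; the structures of reactants and products were optimised once, at B3LYP-D3(BJ)/def2-SVP, and both levels use them. Taken at M06-2X/def2-TZVP, the reaction energy is -5.5 kcal/mol in the bromo member's case and -2.7 kcal/mol in the cyano member's, so that the bromo member lies 2.8 kcal/mol lower. The bromo member's reaction energy at ωB97M-V/def2-TZVP amounts to -9.5 kcal/mol, the cyano member's to -6.9 kcal/mol: a difference of 2.6 kcal/mol, and the bromo member lies lower. On paper, the cyano member's reaction forwards and the bromo member's backwards add up to an exchange, whose energy is the cyano member's reaction energy less the bromo member's. Between M06-2X/def2-TZVP and ωB97M-V/def2-TZVP the shifts in reaction energy are -4.0 kcal/mol for the bromo member, -4.2 kcal/mol for the cyano member; the difference between the two changes by 0.2 kcal/mol, from +2.8 kcal/mol to +2.6 kcal/mol. Within the class (3,579 counted pairs from 3,823 reactions), a reaction energy shifts by 2.6 kcal/mol in the median, a difference by 0.2 kcal/mol (sizes only); eight in ten differences change by 0.4 kcal/mol at most; ranking is possible at M06-2X/def2-TZVP for 2,149 pairs: at ωB97M-V/def2-TZVP the ranking comes out the same in 2,058, opposite in none, too close to call in 91; this pair is part of that count. If a further pair from the class is to be judged, take the difference as it stands at M06-2X/def2-TZVP and use that value at ωB97M-V/def2-TZVP: eight pairs out of ten stay within 0.4 kcal/mol; the ranking is kept in 2,058 of 2,149 ranked pairs; the 0.2 kcal/mol of a difference compares with 2.6 kcal/mol for a reaction energy on its own: at least double; the counts compare one setting with the other and give no verdict on either level. Carried over unchanged, this pair's difference would be off by 0.2 kcal/mol, within the 0.4 kcal/mol allowed; the bromo member stays the lower member, at M06-2X/def2-TZVP and at ωB97M-V/def2-TZVP.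

How often such an estimate holds was counted on some computed cases of the class; for further cases it may hold less often.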